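`C/[N+:4]([O-:8])=[CH:6]/c1cccs1.C/[CH:2]=[CH:7]/OC(F)(F)F`

Five atoms make the ring in which the bonds change: C6, N4, O8, C2 and C7. I write the reaction down and read it from left to right: `C/[N+:4]([O-:8])=[CH:6]/c1cccs1.C/[CH:2]=[CH:7]/OC(F)(F)F>>C[N:4]1[O:8][C@H:2](C)[C@@H:7](OC(F)(F)F)[C@H:6]1c1cccs1`. The step drawn here, read from left to right, is a 1,3-dipolar cycloaddition of a nitrone to an alkene.

Now I read the left-hand molecule. N4 carries a methyl group and a formal positive charge. O8 sits on N4 and carries the formal negative charge. C6 is double-bonded to N4 and bears the thiophene ring. So the chain C6, N4, O8 is one edge of my ring. Next the alkene. C7 is double-bonded to C2. C7 bears the trifluoromethoxy group, and C2 bears a methyl group. That pair is the other edge. In the drawn product C6 is joined to C7 and O8 is joined to C2, so a ring closes. Two bonds form: C6-C7 and O8-C2. C6-N4 drops to a single bond. C7-C2 drops to a single bond. The reference group for the shape of the transition state is the methyl group on C2, and the shape is endo.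

Now I fix my terms. Energies are given in electronic energy at B3LYP-D3(BJ)/def2-SVP in the gas phase, unless something else is named, and a barrier is counted from the complex of the two partners. Bond orders are Wiberg bond orders in the IAO basis.

I look at C6 and C7, then at O8 and C2, close to the start of the stretch. 3% into the stretch of the path in which the bonds change, the electronic energy at B3LYP-D3(BJ)/def2-SVP in the gas phase stands at 10.5 kcal/mol above the complex of the two partners; C6-C7 is 2.73 Å long (bond order 0.04), O8-C2 is 2.45 Å long (0.07).

Where does the transition state lie? The transition state comes at 50% of the stretch of the path in which the bonds change. How high does it stand? The calculation gives a barrier of 25.2 kcal/mol in electronic energy above the complex of the two partners at B3LYP-D3(BJ)/def2-SVP in the gas phase. Beside it I set a barrier of 27.5 kcal/mol in electronic energy above the complex of the two partners at ωB97M-V/def2-TZVP//B3LYP-D3(BJ)/def2-SVP in the gas phase.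

Which of the two new bonds has come further at that point, O8-C2 or C6-C7? At the transition state, O8-C2 and C6-C7 are about equally far along. How far have the bond changes come at the transition state? Judged by how far the bond changes have come at the transition state, 43% on average (under 40% early, over 60% late), the transition state is central; the per cent of the stretch says where it lies on the way, which is another measure. And over the whole stretch, do O8-C2 and C6-C7 change together or one after the other? Along the path O8-C2 and C6-C7 change together. Along the path the bonds change in one stage.

I turn back to C6-C7 and O8-C2, near the close of the stretch. 97% into the stretch of the path in which the bonds change, the electronic energy at B3LYP-D3(BJ)/def2-SVP in the gas phase stands at 2.7 kcal/mol below the complex of the two partners; C6-C7 is 1.67 Å long (bond order 0.88), O8-C2 is 1.52 Å long (0.88). At 97% of that stretch the path is not yet at its end: the energy there lies 11.8 kcal/mol above the minimum at the product end of the path. The step has a -14.5 kcal/mol reaction energy in electronic energy between the minima at the two ends of the path at B3LYP-D3(BJ)/def2-SVP in the gas phase. On the same geometries the more reliable ωB97M-V/def2-TZVP gives this step a reaction energy of -23.8 kcal/mol.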